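Methyl member: `CC(C)/[CH:4]=[S+:9]/[O-:6].C/[CH:7]=[CH:8]/C>>CC(C)[C@@H:4]1[S:9][O:6][C@@H:8](C)[C@@H:7]1C`. 3-furyl member: `CC(C)/[CH:4]=[S+:9]/[O-:6].C/[CH:7]=[CH:8]/c1ccoc1>>CC(C)[C@H:4]1[S:9][O:6][C@H:8](c2ccoc2)[C@H:7]1C`. As drawn, from left to right, either reaction is a 1,3-dipolar cycloaddition of a sulfine (a thiocarbonyl oxide) to an alkene.

Same in both: the sulfine `CC(C)/[CH:4]=[S+:9]/[O-:6]`, with the chain C4, S9, O6. C4 carries an isopropyl group and one hydrogen, S9 has the formal plus charge, and O6 has the formal minus charge. Also the same: the alkene carbons C7 and C8, joined by a trans double bond, with a methyl group on C7. In both reactions two bonds form, C4-C7 and O6-C8, and no bond breaks as drawn. C7-C8 drops to a single bond, and C4-S9 drops to a single bond too. The formal charges are gone on the product side.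

The one change is the group on C8. The methyl member has a methyl group there, in the alkene `C/[CH:7]=[CH:8]/C`. The 3-furyl member has a 3-furyl group there, in the alkene `C/[CH:7]=[CH:8]/c1ccoc1`: a five-membered ring of four carbons and one oxygen, attached through a ring carbon. C8 gains a bond in the reaction: the varied group sits directly on a reacting atom.

Each product has a neutral, saturated five-membered ring of C4, S9, O6, C8 and C7, with S9 bonded to O6: `CC(C)[C@@H]1SO[C@@H](C)[C@@H]1C` for the methyl member and `CC(C)[C@H]1SO[C@H](c2ccoc2)[C@H]1C` for the 3-furyl member.

A barrier means, for both members, the height above the separated molecules; which barrier is the lower is said only for gaps over 1.0 kcal/mol; both kinds of energy are asked on one set of geometries, optimised at B3LYP-D3(BJ)/def2-SVP, with the harmonic frequencies from there; the level and the medium stay the same throughout: B3LYP-D3(BJ)/def2-SVP, in the gas phase; the free energies are for 298.15 K, each molecule taken as an ideal gas at 1 atm; two freely moving molecules have become one body at the saddle point, which trades translation and rotation for vibration, and the free energy counts this trade where the electronic energy does not. Where a member can go endo or exo, its endo transition state is the one taken; the exo paths are not compared here. Endo and exo go by the alkene's methyl group here, and not by the group that is varied. The methyl member's barrier stands at 8.7 kcal/mol and the 3-furyl member's at 7.5 kcal/mol in electronic energy, a gap of 1.2 kcal/mol with the 3-furyl member as the lower. In free energy the calculation gives 22.7 kcal/mol for the methyl member and 22.2 kcal/mol for the 3-furyl member; the gap, 0.5 kcal/mol, is too close to call. The barriers move by +14.0 kcal/mol for the methyl member and by +14.7 kcal/mol for the 3-furyl member between electronic energy and free energy; the 3-furyl member's barrier less the methyl member's makes a gap of -1.2 kcal/mol before the change and of -0.5 kcal/mol after, a move of 0.7 kcal/mol. For the 436 pairs counted in this class, which 356 reactions make up, a single barrier moves by a median of 14.8 kcal/mol, the gap of a pair by a median of 0.4 kcal/mol, signs left aside; eight of ten gaps keep within 0.8 kcal/mol; the order that is called in electronic energy, in 297 pairs, stands in free energy in 245, is turned round in none and is too close to call in 52; the count holds this pair too. Should a further pair of this class come up, the gap in electronic energy stands for the gap in free energy, give or take 0.8 kcal/mol in eight cases of ten; the barriers themselves move at least twice as far: 14.8 kcal/mol in the median against 0.4 kcal/mol; the 0.8 kcal/mol comes from the spread of the gaps' moves and holds nothing of the error of the harmonic treatment. This pair's gap moves by 0.7 kcal/mol, within the 0.8 kcal/mol that eight of ten keep; the order of the two is called in electronic energy and too close to call in free energy.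

How often such an estimate holds was counted on some computed cases of the class; for further cases it may hold less often.

Oxidised sulfur needs a larger basis than def2-SVP. Outside that comparison, on the same geometries, the more reliable ωB97M-V/def2-TZVP gives electronic barriers of 19.7 kcal/mol for the methyl member and 19.0 kcal/mol for the 3-furyl member.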